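Which bonds change in the step `c1ccc(CC[CH2:7][N+:5]#[C-:9])cc1>>c1ccc(CC[CH2:7][C:9]#[N:5])cc1`, and what stands at the reacting atoms on each side? C7-C9 forms and C7-N5 breaks. As drawn, from left to right, this step is a rearrangement of an isocyanide to a nitrile. The reactant is a benzene ring of six carbons that bears one straight chain of three methylene groups. C7 is the methylene end of that chain, and besides two hydrogens and the neighbouring methylene group it carries N5 of the isocyano group. N5 has two partners, C7 and C9, is triple-bonded to C9 and bears a formal positive charge. C9 is the terminal atom of the group: its sole partner is N5, and it bears a formal negative charge. The product is a nitrile, with the cyano group attached to C7 through its carbon, C9. C9 is bonded to C7 and triple-bonded to N5. N5 is the terminal atom in the product, with C9 as its sole partner. Neither N5 nor C9 bears a formal charge on this side. Counted from the ring, the chain of the product has four carbons, with C9 at its end and N5 beyond C9. Both levels are run on one set of geometries, from B3LYP-D3(BJ)/def2-SVP; each reaction energy is taken between the reactant and the product, each at its lowest located minimum; the comparison is of electronic energies in the gas phase. This step's reaction energy is -20.0 kcal/mol at B3LYP-D3(BJ)/def2-SVP and -21.3 kcal/mol at B3LYP-D3(BJ)/def2-TZVP; that is a shift of -1.3 kcal/mol. Over 192 counted steps of this class, the shift has a median of -1.6 kcal/mol, eight of ten from -1.7 kcal/mol to -1.3 kcal/mol; this step is among those counted and lies at the upper end of that span. On a further step of the class, the class's rule gives that step's reaction energy at B3LYP-D3(BJ)/def2-TZVP as the one at B3LYP-D3(BJ)/def2-SVP less 1.6 kcal/mol, usually to within 0.3 kcal/mol, as far as that span reaches from the median; the margin is on the shift between the two levels alone, not on how accurate either level is. Applied to this step, the rule turns -20.0 kcal/mol into -21.6 kcal/mol (less 1.6 kcal/mol), against -21.3 kcal/mol at B3LYP-D3(BJ)/def2-TZVP; the two values lie 0.3 kcal/mol apart, inside the margin.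

How often such an estimate holds was counted on some computed cases of the class; for further cases it may hold less often.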